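Here is the problem as it is set. We take the step `[OH:4][CH2:6][CH2:2][NH:8][CH:11]=[O:3]>>[H]/[N:8]=[CH:11]/[OH:3].[CH3:2][CH:6]=[O:4]`, in which one molecule gives two. How high is the barrier above the reactant, and where does the transition state stand between the two sides?

Bond orders (Wiberg, IAO basis) and IAO charges are ours, at B3LYP-D3(BJ)/def2-SVP on the geometries of the data set of Grambow, Pattanaik and Green, as is any energy named at that level. The saddle point and the energies at ωB97X-D3/def2-TZVP are that set's own: enthalpies in the gas phase, each side as the set optimised it, the molecules of a side together as one complex. The set checked that the motion of the imaginary mode fits the bonds that change, and it reports no path followed down from the saddle point.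

We begin with the drawn structures. In the reactant `[O:3]=[CH:11][NH:8][CH2:2][CH2:6][OH:4]` a hydroxyl group sits on C6, C6 is bonded to C2, and C2 carries the formamide nitrogen N8. In the products `[H]/[N:8]=[CH:11]/[OH:3]` and `[CH3:2][CH:6]=[O:4]`, C2 and N8 are not bonded. So C2-N8 breaks. O4-H4 breaks and O3-H4 forms. C6-H6 breaks and C2-H6 forms. The reacting atoms close a ring of eight atoms at the saddle point.

What would we guess with no computer at hand? The forecaster reasoned that a hydrogen shift between neighbouring carbons, tied to a heavy-atom cleavage, would force H6 to bridge the two carbons at a cost. It thought that the iminol side should give the step no help, and that the relay of H4 between the two oxygens should be the one easy part. A barrier above that of usual hydrogen shifts was expected. For H4 the forecaster pictured a nearly symmetric position, and it expected O4 to stay the closer oxygen.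

Now the height. The calculation gives a 64.1 kcal/mol barrier above the reactant. On the barrier: the blind forecast of 70.0 kcal/mol for the barrier lies 5.9 kcal/mol over the calculated value. For the two sides it gives a reaction energy of 9.7 kcal/mol. For the back reaction it gives a reverse barrier above the products' complex that comes to 54.3 kcal/mol.

Next we ask where H4 sits between its oxygens. The calculation gives an O3-H4 distance of 1.12 Å at the transition state and an O4-H4 distance of 1.30 Å. So H4 sits closer to O3, and the guess that O4 would stay the closer oxygen does not hold. On the new bond to O3: the forecast of 1.20 Å for O3-H4 is 0.08 Å longer than the calculated value and counts as a hit. On the bond to O4: the forecast of 1.22 Å for O4-H4 is 0.08 Å shorter than the calculated value and counts as a hit.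

How far has each bond come? For the cleavage and the proton relay, O3-H4, O4-H4 and C2-N8 are about equally far along at the transition state. For the hydrogen on carbon, C6-H6 stands at 47% of its change in bond order at the transition state, and C2-H6 stands at 35% of its change in bond order. Over all five bonds, on average the several forming and breaking bonds stand at 56% of their change in bond order, and this is a central transition state.

The answer: a barrier of 64.1 kcal/mol above the reactant at ωB97X-D3/def2-TZVP; a central transition state.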